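Exam question: how does the step `CC(=O)[C:2]#[N+:8][S-:9].COC[C:4]#[N:7]>>COC[c:4]1[s:9][n:8][c:2](C(C)=O)[n:7]1` proceed, from the bonds it has to make to the height of its barrier and the energy at its end?

C2 carries the acetyl group and is triply bonded to N8, which bears S9. N8 has a positive formal charge and S9 a negative one. C4 carries the methoxymethyl group and is triply bonded to N7. Partner A is `CC(=O)[C:2]#[N+:8][S-:9]`, which bears C2, N8 and S9, and partner B is `COC[C:4]#[N:7]`, which bears C4 and N7. As drawn, from left to right, this step is a 1,3-dipolar cycloaddition of a nitrile sulfide to a nitrile

Two bonds form, C2-N7 and S9-C4. N8 stays bonded to S9, the acetyl group stays on C2 and the methoxymethyl group stays on C4. The product `COC[c:4]1[n:7][c:2](C(C)=O)[n:8][s:9]1` holds a five-membered ring. In it, C2 stands between N7 and N8, and C4 between N7 and S9.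

This leaves four questions. Does the path pass through any intermediate? How far has each new bond come at the saddle point? Which partner gives up charge? What does the distortion of each partner cost?

On the first question, the path has a single stage. The optimised saddle point has lengths of 2.13 Å for C2-N7 and 2.59 Å for S9-C4 at the transition state. The product end of the path has C2-N7 at 1.38 Å at the product end of the path and S9-C4 at 1.75 Å.

How far along are these bonds? Here, by bond order is meant the Wiberg bond order in the IAO basis, by charge the IAO charge, at B3LYP-D3(BJ)/def2-SVP. The bond order of C2-N7 at the transition state, 0.26, and that of S9-C4, 0.24, are about the same. At the transition state, C2-N7 and S9-C4 are about equally far along, and on average the two forming bonds stand at 21% of their change in bond order at the transition state. The two bonds drawn as triple in the partners carry a bond order of 2.18 for C2-N8 and a bond order of 2.61 for N7-C4. The saddle point is early.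

Which way does charge move between the partners? Partner A has given up 0.07 e of charge at the transition state, and partner B has taken up 0.07 e of charge at the transition state. The calculation has S9 with a charge of -0.06 e at the reactant end of the path and S9 with a charge of 0.05 e at the transition state.

Energies come next, and unless something else is named, an energy here is an electronic energy at ωB97X-D/def2-TZVP on geometries from B3LYP-D3(BJ)/def2-SVP in the gas phase, and a barrier is counted from the complex of the two partners. What does it cost to bend each partner into its shape at the saddle point? The electronic distortion energy of partner B at B3LYP-D3(BJ)/def2-SVP in the gas phase, 5.3 kcal/mol, is smaller than that of partner A, 14.1 kcal/mol. Between the two bent partners the calculation finds an electronic interaction energy of -19.0 kcal/mol between the two distorted partners at the transition state at B3LYP-D3(BJ)/def2-SVP in the gas phase.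

How high is the barrier? With the saddle point and the minima on both sides kept as optimised at B3LYP-D3(BJ)/def2-SVP, the barrier in electronic energy above the complex of the two partners in the gas phase comes to 10.0 kcal/mol at B3LYP-D3(BJ)/def2-SVP, 13.4 kcal/mol at M06-2X/6-311+G(d,p), 8.6 kcal/mol at PBE0-D3(BJ)/def2-SVP, 14.3 kcal/mol at ωB97X-D/6-311+G(d,p) and 14.7 kcal/mol at ωB97X-D/def2-TZVP.

Where does the step end? The path closes with a -50.4 kcal/mol reaction energy in electronic energy between the minima at the two ends of the path at ωB97X-D/def2-TZVP//B3LYP-D3(BJ)/def2-SVP in the gas phase.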